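`Cl[C:3]#[N+:9][O-:5].C/[CH:4]=[N:8]/c1ccc(Cl)cc1`

C3-N8 and O5-C4 are the two bonds to make in `Cl[C:3]#[N+:9][O-:5].C/[CH:4]=[N:8]/c1ccc(Cl)cc1>>C[C@H:4]1[O:5][N:9]=[C:3](Cl)[N:8]1c1ccc(Cl)cc1`. As drawn, from left to right, this step is a 1,3-dipolar cycloaddition of a nitrile oxide to an imine. Note for later: on the drawing, no bond has to be broken outright, and the changes among the old bonds are changes of bond multiplicity. The nitrile oxide `[O-:5][N+:9]#[C:3]Cl` is a short chain running C3, N9, O5. C3 carries a chlorine and is triple-bonded to N9, N9 has a formal plus charge, and O5 has a formal minus charge. The imine `C/[CH:4]=[N:8]/c1ccc(Cl)cc1` has its double bond between C4 and N8. C4 carries a methyl group and a hydrogen, N8 carries a para-chlorophenyl group, and the methyl and para-chlorophenyl groups are drawn trans across the double bond. The product `C[C@H:4]1[O:5][N:9]=[C:3](Cl)[N:8]1c1ccc(Cl)cc1` is one neutral molecule built on a five-membered ring of C4, O5, N9, C3 and N8. C3-N8 joins the nitrile oxide carbon to the imine nitrogen, and O5-C4 joins the oxygen to the imine carbon. N8-C4 drops to a single bond. C3-N9 is triple on the left of the arrow and double on the right, the one double bond of the ring. Both formal charges are gone, and C4 is drawn as a stereocentre with a defined configuration. Both levels are run on one set of geometries, from B3LYP-D3(BJ)/def2-SVP; the energies are electronic, in the gas phase; reaction energies are differences between the separate, relaxed molecules of the two sides. The reaction energy of this step is -47.8 kcal/mol at B3LYP-D3(BJ)/def2-SVP, -42.4 kcal/mol at B3LYP-D3(BJ)/def2-TZVP; the shift is +5.4 kcal/mol. In this class, with 74 steps counted, the shift has a median of +5.4 kcal/mol, eight of ten from +4.2 kcal/mol to +6.8 kcal/mol; this step is among those counted and lies inside that span. For a further step of this class, the estimate of the reaction energy at B3LYP-D3(BJ)/def2-TZVP is the value at B3LYP-D3(BJ)/def2-SVP plus 5.4 kcal/mol, usually to within 1.4 kcal/mol, as far as that span reaches from the median; it is the shift's spread that the margin measures: how near either level comes to the true value is another matter. On this step -47.8 kcal/mol plus 5.4 kcal/mol gives -42.4 kcal/mol, which is the value computed at B3LYP-D3(BJ)/def2-TZVP to the tenth.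

How often such an estimate holds was counted on some computed cases of the class; for further cases it may hold less often.

B3LYP-D3(BJ)/def2-TZVP puts this step's reaction energy too high: on the same geometries ωB97M-V/def2-TZVP gives -52.7 kcal/mol.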